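The question is how high the barrier of this step is, and what number it takes in each kind of energy. In `N#CC[N:4]=[N+:9]=[N-:2].Fc1ccccc1[C:7]#[CH:1]>>N#CC[n:4]1[n:9][n:2][c:7](-c2ccccc2F)[cH:1]1`, N4 of the azide carries a methylene group that bears a cyano group, while N2 is the terminal nitrogen, bonded to the central N9. On the alkyne, C7 carries a phenyl ring with a fluorine on the ring carbon next to the point of attachment, and C1 is the terminal carbon with its hydrogen. The step drawn here, read from left to right, is a 1,3-dipolar cycloaddition of an azide to an alkyne. Two bonds form, N4-C1 and N2-C7. The product holds a five-membered ring of three nitrogens and two carbons, with the fluorinated phenyl ring on one ring carbon and the methylene group on one ring nitrogen. How high is the saddle point on the way to that ring, what happens to the number when each thermal term enters, and where does the step end?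

Energies are given in electronic energy at ωB97M-V/def2-TZVP//B3LYP-D3(BJ)/def2-SVP in the gas phase and a barrier is counted from the separated molecules, unless something else is named. On that footing, the calculation gives a barrier of 19.7 kcal/mol at ωB97M-V/def2-TZVP//B3LYP-D3(BJ)/def2-SVP in the gas phase, in electronic energy, above the separated molecules. What does the vibration of the molecules contribute? Zero-point energy is the energy of vibration that a molecule retains in its lowest vibrational state. With it included, the saddle point stands at a barrier of 20.2 kcal/mol at ωB97M-V/def2-TZVP//B3LYP-D3(BJ)/def2-SVP in the gas phase, in electronic energy with zero-point energy, above the separated molecules. Seen as a shift, going from electronic energy to electronic energy with zero-point energy at B3LYP-D3(BJ)/def2-SVP in the gas phase moves the barrier, counted from the separated molecules, by 0.5 kcal/mol: the two values count as about the same.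

Enthalpy comes next, with a barrier of 19.9 kcal/mol at ωB97M-V/def2-TZVP//B3LYP-D3(BJ)/def2-SVP in the gas phase, in enthalpy, above the separated molecules. In the same terms, going from electronic energy to enthalpy at B3LYP-D3(BJ)/def2-SVP in the gas phase moves the barrier, counted from the separated molecules, by 0.2 kcal/mol: the two values count as about the same. Free energy is the next kind to place. The harmonic free energy brings a barrier of 32.2 kcal/mol at ωB97M-V/def2-TZVP//B3LYP-D3(BJ)/def2-SVP in the gas phase, in free energy (harmonic, 1 atm), above the separated molecules. As a shift, going from electronic energy to free energy (harmonic, 1 atm) at B3LYP-D3(BJ)/def2-SVP in the gas phase raises the barrier, counted from the separated molecules, by 12.5 kcal/mol.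

How much hangs on the low modes? Their treatment after Grimme brings a barrier of 33.6 kcal/mol at ωB97M-V/def2-TZVP//B3LYP-D3(BJ)/def2-SVP in the gas phase, in free energy (low modes after Grimme, 1 atm), above the separated molecules. Going from electronic energy to free energy (low modes after Grimme, 1 atm) at B3LYP-D3(BJ)/def2-SVP in the gas phase raises the barrier, counted from the separated molecules, by 13.9 kcal/mol. What does the standard state do? In the harmonic treatment, the change of standard state gives a barrier of 30.3 kcal/mol at ωB97M-V/def2-TZVP//B3LYP-D3(BJ)/def2-SVP in the gas phase, in free energy (harmonic, 1 M), above the separated molecules. Going from electronic energy to free energy (harmonic, 1 M) at B3LYP-D3(BJ)/def2-SVP in the gas phase raises the barrier, counted from the separated molecules, by 10.6 kcal/mol. With the low modes after Grimme, the same change gives a barrier of 31.7 kcal/mol at ωB97M-V/def2-TZVP//B3LYP-D3(BJ)/def2-SVP in the gas phase, in free energy (low modes after Grimme, 1 M), above the separated molecules. Going from electronic energy to free energy (low modes after Grimme, 1 M) at B3LYP-D3(BJ)/def2-SVP in the gas phase raises the barrier, counted from the separated molecules, by 12.0 kcal/mol.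

Last comes where the step leads. The step has a reaction energy of -67.6 kcal/mol at ωB97M-V/def2-TZVP//B3LYP-D3(BJ)/def2-SVP in the gas phase, in electronic energy, between the minima at the two ends of the path. The path shows a reaction energy of -65.9 kcal/mol at B3LYP-D3(BJ)/def2-SVP in the gas phase, in electronic energy, between the minima at the two ends of the path.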